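In `CS(=O)(=O)[N:5]=[N+:9]=[N-:3].c1cc(C[C:2]#[CH:1])co1>>CS(=O)(=O)[n:5]1[n:9][n:3][c:2](Cc2ccoc2)[cH:1]1` you have to make two bonds, N5-C1 and N3-C2, and you break none. Look at the partners one at a time. The azide `CS(=O)(=O)[N:5]=[N+:9]=[N-:3]` is the same in all eight members of this series: a chain of three nitrogens, N5, N9 and N3, with sulfur bonded to N5. The alkyne `[CH:1]#[C:2]Cc1ccoc1` brings two carbons, C1 at the end of the chain with its hydrogen and C2 next to it. N3 bonds to C2, and N5 bonds to C1. What comes out is `CS(=O)(=O)[n:5]1[cH:1][c:2](Cc2ccoc2)[n:3][n:9]1`, with a five-membered ring of three nitrogens and two carbons. The sulfur stays on N5, the hydrogen stays on C1, and the side chain stays on C2.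

What changes from member to member? One place. C2 carries a methylene in every member, and the varied group hangs on that methylene, one atom removed from the reacting carbon. You can sort the eight by the atom bonded to the methylene. Oxygen stands there in the ethoxy, tert-butoxy and trifluoromethoxy members; look at `C#CCOCC`, `C#CCOC(C)(C)C` and `C#CCOC(F)(F)F`. An open-chain carbon stands there in the methoxymethyl and propyl members, `C#CCCOC` and `C#CCCCC`, and the methoxymethyl member has its oxygen one atom out along the chain. A ring carbon stands there in the 3-furyl, oxazol-2-yl and 4-bromophenyl members; you have met the 3-furyl alkyne already, and here are the other two, `C#CCc1ncco1` and `C#CCc1ccc(Br)cc1`.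

How high is each barrier, and what changes along with it? Before any number, one convention: unless the sentence names something else, read every energy as electronic energy at ωB97M-V/def2-TZVP on geometries from B3LYP-D3(BJ)/def2-SVP in the gas phase and every barrier as measured from the separated molecules. Now take the members in pairs. Set the methoxymethyl member beside the tert-butoxy member, and the barrier in electronic energy above the separated molecules at ωB97M-V/def2-TZVP//B3LYP-D3(BJ)/def2-SVP in the gas phase for the methoxymethyl member, 21.1 kcal/mol, is higher than that for the tert-butoxy member, 18.3 kcal/mol. Next come the 3-furyl and ethoxy members: the barrier in electronic energy above the separated molecules at ωB97M-V/def2-TZVP//B3LYP-D3(BJ)/def2-SVP in the gas phase for the 3-furyl member, 19.4 kcal/mol, and that for the ethoxy member, 18.4 kcal/mol, are about the same. For the propyl and 4-bromophenyl members, the barrier in electronic energy above the separated molecules at ωB97M-V/def2-TZVP//B3LYP-D3(BJ)/def2-SVP in the gas phase for the propyl member, 19.8 kcal/mol, and that for the 4-bromophenyl member, 20.3 kcal/mol, are about the same. That leaves the oxazol-2-yl and trifluoromethoxy members: the barrier in electronic energy above the separated molecules at ωB97M-V/def2-TZVP//B3LYP-D3(BJ)/def2-SVP in the gas phase for the oxazol-2-yl member, 19.4 kcal/mol, and that for the trifluoromethoxy member, 19.5 kcal/mol, are about the same. The spread comes out as a range of 2.8 kcal/mol between the lowest and the highest value of the barrier in electronic energy above the separated molecules at ωB97M-V/def2-TZVP//B3LYP-D3(BJ)/def2-SVP in the gas phase in the series.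

Now step inside the transition state, where a second convention comes in: charges are IAO charges and bond orders are Wiberg bond orders in the IAO basis, at B3LYP-D3(BJ)/def2-SVP. Where on the path does the saddle point stand? The transition state is early in all eight members. Which of the two new bonds has come further? Try a member with a ring on the methylene: N5-C1 has made 22% of its change in bond order at the transition state of the 3-furyl member, and N3-C2 has made 23% of its change in bond order. At the transition state of the 3-furyl member, N3-C2 and N5-C1 are about equally far along. Now try a member with oxygen on the methylene: N5-C1 has made 24% of its change in bond order at the transition state of the trifluoromethoxy member, and N3-C2 has made 22% of its change in bond order. At the transition state of the trifluoromethoxy member, N5-C1 and N3-C2 are about equally far along.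

What about the distance across one of the new bonds? You can set three members side by side, one from each of your groups, and the calculation has N3-C2 at 2.19 Å at the transition state of the ethoxy member, N3-C2 at 2.22 Å at the transition state of the methoxymethyl member and N3-C2 at 2.22 Å at the transition state of the 4-bromophenyl member.

One atom remains to ask about: N5, the nitrogen that holds the sulfur and takes on C1. What charge does it carry across the eight members? In rising order of the charge on N5 at the transition state: the 3-furyl member, -0.46 e, and the ethoxy member, -0.46 e, and the oxazol-2-yl member, -0.46 e, and the propyl member, -0.46 e, and the tert-butoxy member, -0.46 e, about the same; the 4-bromophenyl member, -0.43 e, and the trifluoromethoxy member, -0.43 e, and the methoxymethyl member, -0.42 e, about the same. Does the barrier go along with that charge?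

Among the eight members, in every pair that differs in both, the lower barrier in electronic energy above the separated molecules at ωB97M-V/def2-TZVP//B3LYP-D3(BJ)/def2-SVP in the gas phase goes with the more negative charge on N5 at the transition state; in five further pairs the barrier differs though that charge does not.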